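On seeing `CC(C)Cc1cnc[c:1]([N:9]=[N+:8]=[N-:7])[n:2]1>>CC(C)Cc1cnc[c:1]2[n:9][n:8][n:7][n:2]12`, the forecaster thought that the ring nitrogen N2 should use its lone pair to attack N7, the end nitrogen of the azide chain. The step drawn here, read from left to right, is an azide-tetrazole ring closure.

Start with what is on the page. C1 carries the azide chain, which runs N9, N8, N7, and N2 is the ring atom bonded to C1. The six-membered ring holds two nitrogens. The isobutyl group stands on the carbon next to N2. One bond forms, N2-N7, and none is drawn as breaking. The azide as drawn has a plus on N8 and a minus on N7, and the product as drawn has neither. The product carries a new five-membered ring fused to the six-membered one.

The forecaster reasoned that two ring nitrogens pulling density from each other would leave N2 a weak donor. That should push the barrier up somewhat, compared with a richer ring. The forecaster judged that the isobutyl group would help N2 only slightly. It expected the azide chain to bend out of its straight line as the new bond formed. The forecaster guessed one figure for the barrier and one for N2-N7 at the transition state. The forecaster pictured a central transition state, with N2-N7 about midway between the open contact and the single bond of the product.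

Now the calculation, item by item. For everything below, the level is ωB97M-V/def2-TZVP//B3LYP-D3(BJ)/def2-SVP in the gas phase, the energies are given in free energy (harmonic, 1 atm) and a barrier is counted from the minimum at the reactant end of the path, unless something else is named. For the climb, the calculation gives a barrier of 20.6 kcal/mol above the minimum at the reactant end of the path, in free energy (harmonic, 1 atm) at ωB97M-V/def2-TZVP//B3LYP-D3(BJ)/def2-SVP in the gas phase. The blind forecast of 24.0 kcal/mol for the barrier in free energy (harmonic, 1 atm) above the minimum at the reactant end of the path at ωB97M-V/def2-TZVP//B3LYP-D3(BJ)/def2-SVP in the gas phase lies 3.4 kcal/mol over the calculated value. The balance of the whole step is a reaction energy of -2.0 kcal/mol between the minima at the two ends of the path, in free energy (harmonic, 1 atm) at ωB97M-V/def2-TZVP//B3LYP-D3(BJ)/def2-SVP in the gas phase.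

Next comes the geometry of the new bond. The optimised structure has an N2-N7 distance of 1.97 Å at the transition state. The forecast of 2.00 Å for N2-N7 is 0.03 Å longer than the calculated value and counts as a hit. The closed product then has an N2-N7 distance of 1.35 Å at the product end of the path.

For the bonding itself, the bond orders are of Wiberg's kind, in the IAO basis and the charges are IAO charges, at B3LYP-D3(BJ)/def2-SVP. The structure shows an N2-N7 bond order of 0.46 at the transition state, beside a C1-N9 bond order of 1.20 and an N8-N7 bond order of 2.08. On the attacking ring atom the computed charges are -0.31 e on N2 at the reactant end of the path and -0.17 e on N2 at the transition state. The other end of the new bond carries -0.13 e on N7 at the reactant end of the path and -0.08 e on N7 at the transition state.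

What does the route look like as a whole? The path has a single stage. How far has the new bond come at the transition state? N2-N7 has made 37% of its change in bond order at the transition state. The blind forecast that the transition state would be central does not hold: the saddle point is early.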